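I start with what is drawn. One molecule is `CC(=O)[C:8]#[N+:3][O-:2]`. Its C8 carries an acetyl group on one side and N3 on the other, and N3 carries O2 with the formal negative charge. The other molecule is `c1cncc([CH:7]=[CH2:1])c1`. Its C7 bears a pyridine ring, and C1 is a bare methylene end. The product is `CC(=O)[C:8]1=[N:3][O:2][C@H:7](c2cccnc2)[CH2:1]1`.

I commit to the bonds. C8-C1 forms. O2-C7 forms. The reacting atoms C8, N3, O2, C7 and C1 make a ring of five atoms at the transition state. The pyridine ring ends up on the carbon next to oxygen.

How high is the climb? The forecaster reasoned that the acetyl group makes the three-atom partner hungry for electrons. It reasoned that the ring next to the vinyl group makes the methylene end the natural attacker. The pyridine nitrogen was expected to count for little, sitting away from the reacting atoms. The forecaster thought that both reacting ends were open to approach, and it expected an easy barrier.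

What about the energy released? The forecaster reasoned that two pi bonds are traded for two sigma bonds in an unstressed ring. It expected the changes in conjugation on the two sides to cancel roughly.

I need a convention now: unless something else is named, an energy here is an electronic energy at ωB97M-V/def2-TZVP on geometries from B3LYP-D3(BJ)/def2-SVP in the gas phase, and a barrier is counted from the separated molecules. The calculation gives a barrier of 8.2 kcal/mol in electronic energy above the separated molecules at ωB97M-V/def2-TZVP//B3LYP-D3(BJ)/def2-SVP in the gas phase. On that height, the blind forecast of 10.0 kcal/mol for the barrier in electronic energy above the separated molecules at ωB97M-V/def2-TZVP//B3LYP-D3(BJ)/def2-SVP in the gas phase came out 1.8 kcal/mol too high, which counts as a hit. For the energy of the whole step, the blind forecast of -42.0 kcal/mol for the reaction energy in electronic energy between the separate, relaxed molecules of the two sides at ωB97M-V/def2-TZVP//B3LYP-D3(BJ)/def2-SVP in the gas phase came out 11.1 kcal/mol too high.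

Next I hold the geometry fixed and change the level. In the calculation, the same saddle point gives a barrier in electronic energy above the separated molecules in the gas phase of 3.1 kcal/mol at B3LYP-D3(BJ)/def2-SVP, 3.6 kcal/mol at PBE0-D3(BJ)/def2-SVP, 5.1 kcal/mol at PBE0-D3(BJ)/def2-TZVP, 6.3 kcal/mol at ωB97M-V/def2-SVP and 8.2 kcal/mol at ωB97M-V/def2-TZVP. Against the geometry's own level, going from B3LYP-D3(BJ)/def2-SVP to PBE0-D3(BJ)/def2-SVP//B3LYP-D3(BJ)/def2-SVP, in electronic energy in the gas phase, moves the barrier by 0.5 kcal/mol, which counts as about the same. With the other basis, going from B3LYP-D3(BJ)/def2-SVP to PBE0-D3(BJ)/def2-TZVP//B3LYP-D3(BJ)/def2-SVP, in electronic energy in the gas phase, raises the barrier by 2.0 kcal/mol. For the third functional, going from B3LYP-D3(BJ)/def2-SVP to ωB97M-V/def2-SVP//B3LYP-D3(BJ)/def2-SVP, in electronic energy in the gas phase, raises the barrier by 3.2 kcal/mol.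

The medium is what remains. For toluene, going from the gas phase to a conductor-like polarizable continuum model of toluene at B3LYP-D3(BJ)/def2-SVP, in electronic energy, moves the barrier by 0.5 kcal/mol, which counts as about the same. For acetonitrile, going from the gas phase to a conductor-like polarizable continuum model of acetonitrile at B3LYP-D3(BJ)/def2-SVP, in electronic energy, moves the barrier by 1.0 kcal/mol, which counts as about the same.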